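`C[CH2:8][CH2:5][O:6][CH:1]=[O:2]>>C[CH:8]=[CH2:5].[O:6]=[CH:1][OH:2]`

`COC(=O)[CH2:8][CH2:5][O:6][CH:1]=[O:2]>>COC(=O)[CH:8]=[CH2:5].[O:6]=[CH:1][OH:2]`

As drawn, from left to right, either reaction is an ester pyrolysis (syn elimination of an acid from a carboxylic or carbonic ester).

A single change separates the two structures: C8 carries a methyl group in the propyl member and a methoxycarbonyl group in the 2-(methoxycarbonyl)ethyl member. That group sits directly on a reacting atom, C8, an atom that loses a bond. The propyl member is propyl formate, and the 2-(methoxycarbonyl)ethyl member is the formate ester of a two-carbon chain that ends in a methyl ester. In each, O6 links the formyl carbon C1, which bears O2, to the methylene carbon C5, and C5 is bonded to C8. In both members H8-O2 forms, while H8-C8 and C5-O6 break. C8-C5 rises to a double bond, O6-C1 rises to a double bond, and C1-O2 drops to a single bond. The propyl member gives propene and formic acid; the 2-(methoxycarbonyl)ethyl member gives methyl acrylate and formic acid.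

Electronic energy and the level B3LYP-D3(BJ)/def2-SVP apply to every barrier here; no structure is optimised anew in the solvent model: the geometries are the gas-phase ones; the zero of both barriers is the reactant at its lowest located minimum; a gap is called only where it is larger than 1.0 kcal/mol.

The propyl member's barrier stands at 49.8 kcal/mol and the 2-(methoxycarbonyl)ethyl member's at 42.0 kcal/mol in the gas phase; between the two lies a gap of 7.8 kcal/mol, the 2-(methoxycarbonyl)ethyl member being the lower.

In a conductor-like polarizable continuum model of acetonitrile, the propyl member has a barrier of 49.2 kcal/mol and the 2-(methoxycarbonyl)ethyl member one of 42.0 kcal/mol: the 2-(methoxycarbonyl)ethyl member has the lower barrier, by 7.2 kcal/mol.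

Going from the gas phase to the conductor-like model of acetonitrile, the barrier of the propyl member moves by -0.6 kcal/mol, that of the 2-(methoxycarbonyl)ethyl member by 0.0 kcal/mol; with its sign, as the 2-(methoxycarbonyl)ethyl member's barrier less the propyl member's, the gap reads -7.8 kcal/mol and then -7.2 kcal/mol: a move of 0.6 kcal/mol.

Over 195 counted pairs, made of 216 reactions of this class, barriers move by 0.6 kcal/mol in the median, gaps by 0.6 kcal/mol, each taken without its sign; in eight of ten pairs the gap moves by 1.4 kcal/mol at most; counted over the 136 pairs whose gap is called in the gas phase: the same order in the conductor-like model of acetonitrile in 129, the other order in none, too close to call in 7; the count takes in this pair too.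

Turning to a further pair of the class, the gap in the conductor-like model of acetonitrile is usually found within 1.4 kcal/mol of the gap in the gas phase; a single barrier moves no further here than a gap: 0.6 kcal/mol in the median against 0.6 kcal/mol; what is counted is what the change of medium does to a pair's gap, not the error of the continuum model.

This pair's own move of the gap, 0.6 kcal/mol, lies within the 1.4 kcal/mol that covers eight cases of ten; and the order stands: the lower barrier is the 2-(methoxycarbonyl)ethyl member's in the gas phase and in the conductor-like model of acetonitrile.

How often such an estimate holds was counted on some computed cases of the class; for further cases it may hold less often.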